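The forecaster thought of the lactone bridge at the first look. I write the step down. Here it is, as drawn: `COC(=O)[C:9]1=[CH:3][C@@H:5]2C[C@](C)(CO)[C@H:7]1[O:4][C:1]2=O>>COC(=O)[C:9]1=[CH:7][C@@](C)(CO)C[CH:5]=[CH:3]1.O=[C:1]=[O:4]`.

I read the left side. C1 is the lactone carbonyl carbon. It is bonded to C5 and to O4, and O4 is bonded to C7. The carbocycle is six-membered. C5 is bonded to C3, C7 is bonded to C9, and C3 and C9 share the ring double bond. C9 carries the ester group. One ring carbon carries a methyl group and a hydroxymethyl group. I read the right side. C1 and O4 have left as carbon dioxide. The ring remains, now with two double bonds. So two bonds break, C5-C1 and C7-O4. C5-C3 rises to a double bond. C9-C7 rises to a double bond. C3-C9 drops to a single bond. O4-C1 rises to a double bond.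

As drawn, from left to right, this step is a retro-Diels-Alder loss of carbon dioxide from the bicyclic adduct of a 2-pyrone and an alkene.

Now I follow the forecaster's reasoning, one step at a time. The forecaster pictured both breaking bonds stretched at the transition state, with neither gone. The forecaster reasoned that C5 and C7 were both allylic to the alkene. Partial breaking of either bond should then gain from delocalization over C3-C9. The ester group on C9 should extend that delocalization and should lower the barrier. The forecaster argued that the change from a bridged bicycle to a flat conjugated diene plus a very stable linear molecule would be a strong driving force. It inferred a figure for the barrier from thermal extrusions of this kind. It judged that the transition state would not need to be late, and that it should sit around the midpoint.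

Then the two lengths. The forecaster reasoned that the carbon-oxygen bond would be the more polar one and the more easily stretched. It expected the cleavage of that bond to build charge that the ester could accept through C9, which is a mistake: the charge left at C7 would be positive and would spread to C3, not to C9 or its ester. The forecaster judged the carbon-carbon bond to be longer at the start and stiffer. It concluded that C5-C1 would be stretched to the greater absolute length of the two.

Now I turn to the calculation. I begin with the energy. Energies are given in electronic energy with zero-point energy at B3LYP-D3(BJ)/def2-TZVP//B3LYP-D3(BJ)/def2-SVP in the gas phase, unless something else is named, and a barrier is counted from the reactant at its lowest located minimum. For the whole step I take a reaction energy of -13.4 kcal/mol in electronic energy with zero-point energy between the separate, relaxed molecules of the two sides at B3LYP-D3(BJ)/def2-TZVP//B3LYP-D3(BJ)/def2-SVP in the gas phase. For the climb, the calculation gives a barrier of 27.2 kcal/mol in electronic energy with zero-point energy above the reactant at its lowest located minimum at B3LYP-D3(BJ)/def2-TZVP//B3LYP-D3(BJ)/def2-SVP in the gas phase. The blind forecast of 30.0 kcal/mol for the barrier in electronic energy with zero-point energy above the reactant at its lowest located minimum at B3LYP-D3(BJ)/def2-TZVP//B3LYP-D3(BJ)/def2-SVP in the gas phase lies 2.8 kcal/mol over the calculated value.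

Now the geometry. The path opens with a C5-C1 distance of 1.53 Å at the reactant end of the path. Next comes a C5-C1 distance of 1.83 Å at the transition state. The forecast of 2.25 Å for C5-C1 is 0.42 Å longer than the calculated value.

I move to the carbon-oxygen bond. It starts from a C7-O4 distance of 1.45 Å at the reactant end of the path and reaches a C7-O4 distance of 2.14 Å at the transition state. The forecast of 2.05 Å for C7-O4 is 0.09 Å shorter than the calculated value and counts as a hit. The forecast that C5-C1 would be the longer of the two at the transition state does not hold.

Bond orders come next. The charges are IAO charges and the bond orders are of Wiberg's kind, in the IAO basis, at B3LYP-D3(BJ)/def2-SVP. The two breaking bonds show a C5-C1 bond order of 0.54 at the transition state and a C7-O4 bond order of 0.29. In the ring I read a C5-C3 bond order of 1.31, a C9-C7 bond order of 1.37 and a C3-C9 bond order of 1.37. In the departing fragment, the calculation has an O4-C1 bond order of 1.51.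

I put that as progress. C5-C1 has covered 42% of the way to its product bond order, and C7-O4 has covered 69% of the way to its product bond order. C7-O4 is further along than C5-C1 at the transition state. On average the two breaking bonds stand at 55% of their change in bond order at the transition state. The blind forecast that the transition state would be central holds: this is a central transition state. On the same geometries the more reliable ωB97M-V/def2-TZVP puts this step's barrier 9.5 kcal/mol higher than B3LYP-D3(BJ)/def2-TZVP does. ωB97M-V/def2-TZVP also gives this step a reaction energy of -5.5 kcal/mol with zero-point energy.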